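`C/[CH:10]=[CH:6]\CC#N.N#Cc1cccc([C:5](=[O:8])[O:1][OH:3])c1`

A methyl group sits on C10 and a cyanomethyl group on C6, and these two carbons share the double bond of the alkene. In the peracid the ring bears a cyano group meta to C5. C5 holds O8 as its carbonyl oxygen and is also joined to O1. O1 is joined to O3, and O3 carries H3. The step as drawn is `C/[CH:10]=[CH:6]\CC#N.N#Cc1cccc([C:5](=[O:8])[O:1][OH:3])c1>>C[C@H:10]1[C@@H:6](CC#N)[O:3]1.N#Cc1cccc([C:5]([OH:8])=[O:1])c1`. The drawn products are a three-membered ring with one oxygen in it and a benzoic acid that keeps its cyano group.

The step drawn here, read from left to right, is an epoxidation of an alkene by a peracid (the Prilezhaev reaction).

C10-O3, C6-O3 and H3-O8 form, while O3-H3 and O3-O1 break.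

What should these structures lead to? The forecaster reasoned that the methyl and cyanomethyl groups would leave the alkene of ordinary dialkyl character, a little deactivated. It reasoned that the cyano group on the ring would make the peroxide more electrophilic and lower the barrier against an unsubstituted peroxyacid. The forecaster expected the oxygen transfer to govern the step. It reasoned that H3 would still sit on O3 at the transition state and that C6-O3 would form earlier than H3-O8. The forecaster reasoned that the transition state should be central because the O3-O1 bond would be weak and the alkene moderately nucleophilic. It concluded that the lagging proton would give a path in two stages through one transition state: oxygen transfer, then proton relocation.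

Now the calculation. Here the level is B3LYP-D3(BJ)/def2-SVP in the gas phase, energies are told in electronic energy and a barrier is measured from the complex of the two partners, save where something else is named. The bond orders are of Wiberg's kind, in the IAO basis.

The bonds around O3 and H3 are the ones to follow, and once 2% of the stretch of the path in which the bonds change lies behind, the electronic energy at B3LYP-D3(BJ)/def2-SVP in the gas phase has come to 8.2 kcal/mol above the complex of the two partners; C10-O3 measures 2.50 Å (bond order 0.05), C6-O3 measures 2.41 Å (0.05), H3-O8 measures 1.73 Å (0.10), O3-H3 measures 0.99 Å (0.74), O3-O1 measures 1.47 Å (0.91).

Where does the transition state lie? The transition state lies at 40% of the stretch of the path in which the bonds change. The blind forecast that the transition state would be central does not hold: early or late is judged here by the bond orders: on average the several forming and breaking bonds have come 27% of their way at the transition state (early under 40%, late over 60%), which makes it early; the place on the way, in per cent of the stretch, is a second measure.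

How high is the transition state? The calculation gives a barrier of 25.1 kcal/mol at ωB97M-V/def2-TZVP//B3LYP-D3(BJ)/def2-SVP in the gas phase, in electronic energy, above the complex of the two partners. Beside it stands a barrier of 16.7 kcal/mol at B3LYP-D3(BJ)/def2-SVP in the gas phase, in electronic energy, above the complex of the two partners. The blind forecast of 14.0 kcal/mol for the barrier in electronic energy above the complex of the two partners at B3LYP-D3(BJ)/def2-SVP in the gas phase was 2.7 kcal/mol too low.

Do the bonds change together or one after the other? Along the path O3-O1 changes before O3-H3, and along the path H3-O8 and O3-H3 change together. In numbers, C6-O3 reaches half of its change at 53% of the stretch of the path in which the bonds change, and H3-O8 reaches half of its change at 83% of that stretch. As to the sequence, the blind forecast that C6-O3 would change before H3-O8 along the path holds: along the path C6-O3 changes before H3-O8. The forecast that the path would run in two stages does not hold: along the path the bonds change in one stage.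

Now O3-O1 and O3-H3 are the bonds to look at: once 73% of the stretch of the path in which the bonds change lies behind, the electronic energy at B3LYP-D3(BJ)/def2-SVP in the gas phase has come to 5.5 kcal/mol above the complex of the two partners; C10-O3 measures 1.86 Å (bond order 0.57), C6-O3 measures 1.72 Å (0.68), H3-O8 measures 1.50 Å (0.27), O3-H3 measures 1.10 Å (0.58), O3-O1 measures 2.11 Å (0.16).

From the point at 73% of that stretch the energy has 66.4 kcal/mol yet to fall to the minimum at the product end of the path. The step carries a -60.9 kcal/mol reaction energy at B3LYP-D3(BJ)/def2-SVP in the gas phase, in electronic energy, between the minima at the two ends of the path.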